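Notes to self on a four-centre fragmentation. The forecaster had the structures, the list of bonds that change, the level of theory and the medium. It had no energy, no length and no bond order from any calculation.

The structures, as drawn: the reactant is `C=[C:6]([C:9](C)=O)[CH:3](C)[OH:5]`. C6 carries a methylene group, the acetyl carbon C9 and the carbinol carbon C3. C3 carries a methyl group and the hydroxyl oxygen O5. The products are `C=[C:6]=[CH:3]C` and `C[C:9](=O)[OH:5]`. Between the two pictures C9-O5 forms, C9-C6 breaks and C3-O5 breaks. The reacting atoms O5, C3, C6 and C9 make a ring of four at the transition state.

Now the forecast. The forecaster pictured the step as an internal acyl transfer from carbon to oxygen. It reasoned that O5 should be a fair nucleophile toward C9. The forecaster thought the lone pairs on the carbonyl oxygen would ease the four-centre arrangement. The forecaster judged a four-membered ring with two breaking bonds to be costly all the same, and it expected a further cost from rebuilding C3 and C6 into the linear allene. The forecaster held that the methyl group on C3 would give only some help to positive character growing there. On position, the forecaster expected a central transition state. It expected C3-O5 to be stretched but still present, and it expected C9-O5 to be substantially made. The forecaster reasoned that the two carbon-oxygen distances should lie close to each other, with the forming one expected to be the shorter.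

Next the geometry. At the saddle point the calculation gives 1.60 Å for C9-O5 and 1.76 Å for C9-C6 and 2.11 Å for C3-O5 at the transition state. The two carbon-oxygen distances lie further apart than the forecaster expected. For what comes next, the bond orders are of Wiberg's kind, in the IAO basis and the charges are IAO charges, at B3LYP-D3(BJ)/def2-SVP on the data set's geometries. The calculation gives a bond order of 0.66 for C9-O5 at the transition state, a bond order of 0.58 for C9-C6 and a bond order of 0.26 for C3-O5. On how far each has come: C9-O5 stands at 61% of its change in bond order, and C9-C6 stands at 43% of its change in bond order. For the other carbon-oxygen bond, C3-O5 stands at 72% of its change in bond order. The calculation also gives a bond order of 1.27 for C3-C6. As an overall figure, on average the three forming and breaking bonds stand at 59% of their change in bond order, and the calculation gives a synchronicity of 0.87 at the transition state. The charges on the transferred oxygen and its two partners come out as O5 with a charge of -0.58 e at the transition state, C9 with a charge of 0.46 e and C3 with a charge of 0.09 e.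

Then the energies, with the convention noted once: what follows is electronic energy at B3LYP-D3/TZVP in the gas phase wherever nothing else is named, with each barrier counted from the reactant as the data set optimised it on its own. The energies are the RGD1 data set's own, at B3LYP-D3/TZVP; the set assigned the saddle point to this reaction with a trained classifier and reports no path followed from it at a DFT level; bond orders and charges are ours, at B3LYP-D3(BJ)/def2-SVP on the data set's geometries. The calculation gives a 68.4 kcal/mol barrier in electronic energy at B3LYP-D3/TZVP in the gas phase (above the reactant as the data set optimised it on its own). For the two sides it gives a reaction energy of 19.9 kcal/mol in electronic energy at B3LYP-D3/TZVP in the gas phase (between the molecules of the two sides, each as the data set optimised it on its own). The way back has a reverse barrier of 48.5 kcal/mol in electronic energy at B3LYP-D3/TZVP in the gas phase (above the separate products, each as the data set optimised it on its own).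

Verdicts, item by item. On the barrier: the blind forecast of 47.0 kcal/mol for the barrier in electronic energy at B3LYP-D3/TZVP in the gas phase (above the reactant as the data set optimised it on its own) came out 21.4 kcal/mol too low. On where the saddle point sits: the blind forecast that the transition state would be central holds: the saddle point is central. On the forming carbon-oxygen bond: the blind forecast of 1.78 Å for C9-O5 at the transition state came out 0.18 Å too long. On the breaking carbon-oxygen bond: the forecast of 1.98 Å for C3-O5 came out 0.13 Å too short, which counts as a hit.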